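`C[Si](C)(C)[C@H:3]1[CH:1]=[C:2](C(F)(F)F)[O:5]1>>C[Si](C)(C)/[CH:3]=[CH:1]/[C:2](C(F)(F)F)=[O:5]`

`COc1cccc([C@H:3]2[CH:1]=[C:2](C(F)(F)F)[O:5]2)c1>>COc1cccc(/[CH:3]=[CH:1]/[C:2](C(F)(F)F)=[O:5])c1`

The two reactions drawn here belong to one class: read from left to right, each is a four-electron ring opening of a 2H-oxete.

The single change between the two structures is the group on C3: a trimethylsilyl group in the trimethylsilyl member, a 3-methoxyphenyl group in the 3-methoxyphenyl member. Each reactant is a four-membered ring of three carbons and one oxygen, with a carbon-carbon double bond inside the ring. In both members the ring runs from O5 to C3, from C3 to C1, from C1 to C2 and from C2 back to O5. C1 and C2 share the double bond, and C2 also bears a trifluoromethyl group. C3 is the saturated ring carbon, and it bears a hydrogen beside the varied group. In the trimethylsilyl member, silicon is bonded directly to C3. In the 3-methoxyphenyl member, a carbon of the phenyl ring is bonded directly to C3, and the methoxy group stands meta to that carbon. The varied group is therefore attached to an atom of the bond that breaks.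

As drawn, O5-C3 breaks and no new bond forms between atoms that were apart. O5-C2 rises to a double bond, C1-C3 rises to a double bond, and C2-C1 drops to a single bond. Each product is an open-chain trifluoromethyl ketone, with C2 as the carbonyl carbon and O5 as its oxygen. The carbon-carbon double bond of the chain lies between C1 and C3, and the varied group stands on C3.

A gap is called only where it is larger than 1.0 kcal/mol; no structure is optimised anew for either level: the geometries are those of B3LYP-D3(BJ)/def2-SVP; either member's barrier starts from the reactant at its lowest located minimum; the barriers are told in electronic energy, in the gas phase.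

The barriers at B3LYP-D3(BJ)/def2-SVP are 25.5 kcal/mol for the trimethylsilyl member and 15.4 kcal/mol for the 3-methoxyphenyl member; between the two lies a gap of 10.1 kcal/mol, the 3-methoxyphenyl member being the lower.

The trimethylsilyl member comes to a barrier of 22.9 kcal/mol at B3LYP-D3(BJ)/def2-TZVP, the 3-methoxyphenyl member to one of 12.8 kcal/mol; the 3-methoxyphenyl member's is the lower by 10.1 kcal/mol.

The trimethylsilyl member's barrier moves by -2.6 kcal/mol from B3LYP-D3(BJ)/def2-SVP to B3LYP-D3(BJ)/def2-TZVP, the 3-methoxyphenyl member's by -2.6 kcal/mol: taken as the 3-methoxyphenyl member's barrier less the trimethylsilyl member's, the gap is -10.1 kcal/mol before the change and after, no move to the tenth.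

Taking the counted pairs of the class together, 368 pairs of 264 reactions, a single barrier moves by a median of 1.8 kcal/mol, the gap of a pair by a median of 0.3 kcal/mol, signs left aside; eight of ten gaps keep within 0.6 kcal/mol; among the 296 pairs with a called gap at B3LYP-D3(BJ)/def2-SVP the order is the same at B3LYP-D3(BJ)/def2-TZVP for 291, the other way round for none and too close to call for 5; the count holds this pair too.

Should a further pair of this class come up, the gap at B3LYP-D3(BJ)/def2-TZVP is estimated as the gap at B3LYP-D3(BJ)/def2-SVP, plus or minus 0.6 kcal/mol in eight cases of ten; a barrier by itself moves by 1.8 kcal/mol in the median, at least twice as far as a gap (0.3 kcal/mol); how true either level is lies outside these numbers.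

The gap of this pair moves by 0.0 kcal/mol, which lies within the 0.6 kcal/mol of eight in ten; the 3-methoxyphenyl member has the lower barrier at B3LYP-D3(BJ)/def2-SVP and at B3LYP-D3(BJ)/def2-TZVP alike: the order holds.

How often such an estimate holds was counted on some computed cases of the class; for further cases it may hold less often.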